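Let us read the two molecules as they are drawn. The diene `CO[C:6]([CH:1]=[CH2:2])=[CH2:8]` carries a methoxy group on C6, an inner carbon; C1 bears only a hydrogen, and C2 and C8 are the two methylene ends. The other molecule, `N#C/[CH:9]=[CH:7]/Cl`, has a cyano group on C9 and a chlorine on C7, on opposite sides of the double bond.

Now we go to the product, `CO[C:6]1=[CH:1][CH2:2][C@@H:9](C#N)[C@H:7](Cl)[CH2:8]1`, and see what must happen. Two bonds form: C2-C9 is a new bond, and C8-C7 is a new bond as well. C2-C1 drops to a single bond, C6-C8 drops to a single bond, C9-C7 drops to a single bond, and C1-C6 rises to a double bond. The methoxy group thus ends up on the double bond of a cyclohexene, and the carbon with the cyano group stands next to the carbon with the chlorine. At the saddle point the reacting atoms form a ring of six atoms, and the approach is endo.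

Before any energy goes on the board, we fix our convention: the level is B3LYP-D3(BJ)/def2-SVP in the gas phase and the energies are given in electronic energy, unless something else is named; a barrier is counted from the separated molecules. All geometries, the saddle point's and those of the minima on both sides, come from that one optimisation; the other levels are single points on them.

How high is the barrier at the geometry's own level? What do the two other levels make of the same structures? By how much does each differ from the first?

We take the barriers one after another. For the optimisation's own level we write down a barrier of 12.7 kcal/mol in electronic energy above the separated molecules at B3LYP-D3(BJ)/def2-SVP in the gas phase. Next on the board comes a barrier of 11.2 kcal/mol in electronic energy above the separated molecules at PBE0-D3(BJ)/def2-SVP//B3LYP-D3(BJ)/def2-SVP in the gas phase. The third entry is a barrier of 21.1 kcal/mol in electronic energy above the separated molecules at ωB97X-D/def2-TZVP//B3LYP-D3(BJ)/def2-SVP in the gas phase.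

The reaction energies get a place of their own. The calculation finds a reaction energy in electronic energy between the separate, relaxed molecules of the two sides at B3LYP-D3(BJ)/def2-SVP in the gas phase that comes to -48.4 kcal/mol. Beside it we put a reaction energy in electronic energy between the separate, relaxed molecules of the two sides at PBE0-D3(BJ)/def2-SVP//B3LYP-D3(BJ)/def2-SVP in the gas phase that comes to -58.4 kcal/mol. The last of the three is a reaction energy in electronic energy between the separate, relaxed molecules of the two sides at ωB97X-D/def2-TZVP//B3LYP-D3(BJ)/def2-SVP in the gas phase that comes to -48.4 kcal/mol.

Now the shifts of the barrier, in the same order of levels. In electronic energy in the gas phase, the change from B3LYP-D3(BJ)/def2-SVP to PBE0-D3(BJ)/def2-SVP//B3LYP-D3(BJ)/def2-SVP lowers the barrier, counted from the separated molecules, by 1.5 kcal/mol. In electronic energy in the gas phase, the change from B3LYP-D3(BJ)/def2-SVP to ωB97X-D/def2-TZVP//B3LYP-D3(BJ)/def2-SVP raises the barrier, counted from the separated molecules, by 8.4 kcal/mol.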